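`CC(=O)[CH:4]=[N+:1]=[N-:6].FC(F)[C:9]#[CH:8]>>CC(=O)[C@H:4]1[N:1]=[N:6][C:9](C(F)F)=[CH:8]1`

`Clc1ccc([CH:4]=[N+:1]=[N-:6])cc1.FC(F)[C:9]#[CH:8]>>FC(F)[C:9]1=[CH:8][C@@H:4](c2ccc(Cl)cc2)[N:1]=[N:6]1`

Read from left to right, both reactions drawn here are of one class: each is a 1,3-dipolar cycloaddition of a diazo compound to an alkyne.

The one change between the two structures stands on C4: in the acetyl member this carbon bears an acetyl group, bonded through its carbonyl carbon, and in the 4-chlorophenyl member it bears a 4-chlorophenyl group, bonded through the ring carbon para to the chlorine. Each diazo compound has a chain of three atoms, C4, N1 and N6. C4 also carries one hydrogen, N1 stands in the middle with a formal positive charge, and N6 is the terminal nitrogen with a formal negative charge. The alkyne is the same molecule in both reactions: its terminal carbon C8 carries a hydrogen, and its internal carbon C9 carries a difluoromethyl group. Two bonds form in each reaction: C4-C8 and N6-C9. No bond breaks as drawn. C4-N1 drops to a single bond, and C8-C9 drops to a double bond. The changed group therefore sits on an atom that gains a bond. Each product is a neutral five-membered ring of C4, N1, N6, C9 and C8, with N1 doubly bonded to N6. C4 is the one saturated ring atom, and it keeps its hydrogen and the varied group; C9 keeps the difluoromethyl group.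

For either member a barrier is the height above the separated molecules; gaps of 1.0 kcal/mol or less are left uncalled; the numbers compared are electronic energies in the gas phase; the energies at both levels rest on the geometries optimised at B3LYP-D3(BJ)/def2-SVP.

The acetyl member comes to a barrier of 11.8 kcal/mol at B3LYP-D3(BJ)/def2-SVP, the 4-chlorophenyl member to one of 9.7 kcal/mol; between the two lies a gap of 2.1 kcal/mol, the 4-chlorophenyl member being the lower.

The acetyl member's barrier stands at 15.1 kcal/mol and the 4-chlorophenyl member's at 12.7 kcal/mol at ωB97M-V/def2-TZVP, a gap of 2.4 kcal/mol with the 4-chlorophenyl member as the lower.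

The change from B3LYP-D3(BJ)/def2-SVP to ωB97M-V/def2-TZVP moves the acetyl member's barrier by +3.3 kcal/mol and the 4-chlorophenyl member's by +3.0 kcal/mol; the 4-chlorophenyl member's barrier less the acetyl member's makes a gap of -2.1 kcal/mol before the change and of -2.4 kcal/mol after, a move of 0.3 kcal/mol.

Across 407 counted pairs of 380 reactions in this class, barriers move by 3.6 kcal/mol in the median, gaps by 0.4 kcal/mol, each taken without its sign; in eight of ten pairs the gap moves by 1.1 kcal/mol at most; 282 of the pairs have a gap that is called at B3LYP-D3(BJ)/def2-SVP: at ωB97M-V/def2-TZVP the order is kept in 258 of these, turned round in 5 and too close to call in 19; this pair is one of those counted.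

With a further pair of the class in view, what the gap is at B3LYP-D3(BJ)/def2-SVP serves as the estimate at ωB97M-V/def2-TZVP, and eight of ten stay within 1.1 kcal/mol of that; the barriers themselves move at least twice as far: 3.6 kcal/mol in the median against 0.4 kcal/mol; none of these numbers says how accurate either level is.

Worked on this pair: a move of 0.3 kcal/mol, within the allowance of 1.1 kcal/mol; and the order stands: the lower barrier is the 4-chlorophenyl member's at B3LYP-D3(BJ)/def2-SVP and at ωB97M-V/def2-TZVP.

How often such an estimate holds was counted on some computed cases of the class; for further cases it may hold less often.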